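What happens to the barrier of this furan cycloaddition when the group on the aldehyde carbon is exchanged?

Start with the drawing and look at what sits on each reacting atom. For the 1,3-dioxolan-2-yl member, the reaction with its labelled atoms is `Br[c:4]1o[cH:8][cH:2][cH:7]1.C1COC([CH:1]=[O:6])O1>>Br[C@@:4]12O[C@@H:8]([CH:2]=[CH:7]1)[O:6][C@H:1]2C1OCCO1`. All four members use the same diene, `Br[c:4]1o[cH:8][cH:2][cH:7]1`. Its ring has five atoms. C4 carries the bromine and is bonded to the ring oxygen. C8 carries a hydrogen and is bonded to that same oxygen. The two remaining ring carbons are C7, bonded to C4, and C2, bonded to C8. The other partner is an aldehyde in every member: C1 carries one hydrogen, a double bond to O6, and the group that varies.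

Two bonds form, C4-C1 and C8-O6. The reacting atoms make a ring of six atoms at the transition state: C4, C7, C2, C8, O6 and C1. In the drawn product, C7-C2 rises to a double bond. C4-C7, C2-C8 and C1-O6 each drops to a single bond. The bromine stays on C4 throughout.

Now for what differs. The variation sits on C1, so its first atom is bonded directly to a reacting carbon. In `[O:6]=[CH:1]C1OCCO1`, the 1,3-dioxolan-2-yl member, that first atom is a carbon in a five-membered ring, and it carries two ring oxygens. In `COC([CH:1]=[O:6])OC`, the dimethoxymethyl member, that carbon also carries two oxygens, this time as two separate methoxy groups. These two members form a pair, with two oxygens on the carbon next to C1. In `O=CC(F)F`, the difluoromethyl member, that carbon carries two fluorines. In `CC(=O)OCC=O`, the acetoxymethyl member, it is a methylene carbon carrying one ester oxygen.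

Before any energies, consider what someone could reason from these structures alone. The forecaster reasoned that the furan would be the electron-rich partner and that the aldehyde would be the electrophile. It reasoned that the barrier should fall as the group on C1 pulled electron density out of the carbon-oxygen double bond. Size was thought to work the other way. The forecaster expected the lowest barrier from the difluoromethyl group because it judged that group the strongest inductive acceptor and compact. The acetoxymethyl group should come next, with its single ester oxygen and its flexible chain. The forecaster thought that the two groups with two oxygens would pull moderately and that their size would offset part of that pull. It expected the 1,3-dioxolan-2-yl group to stand below the dimethoxymethyl group because it pictured the small ring as more compact than two freely rotating methoxy groups. That would leave the dimethoxymethyl group with the highest barrier of the four.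

Now to the energies. What follows is electronic energy at ωB97M-V/def2-TZVP on geometries from B3LYP-D3(BJ)/def2-SVP in the gas phase, with each barrier counted from the separated molecules, wherever nothing else is named. The blind forecast that the barriers would rise in the order the difluoromethyl member, the acetoxymethyl member, the 1,3-dioxolan-2-yl member and the dimethoxymethyl member holds as far as the calculation tells them apart: in rising order of the barrier in electronic energy above the separated molecules at ωB97M-V/def2-TZVP//B3LYP-D3(BJ)/def2-SVP in the gas phase: the difluoromethyl member, 18.4 kcal/mol; the 1,3-dioxolan-2-yl member, 20.3 kcal/mol, and the acetoxymethyl member, 20.8 kcal/mol, and the dimethoxymethyl member, 21.2 kcal/mol, about the same. The series spans a range of 2.8 kcal/mol between the lowest and the highest value of the barrier in electronic energy above the separated molecules at ωB97M-V/def2-TZVP//B3LYP-D3(BJ)/def2-SVP in the gas phase in the series. Beside it stands a range of 3.5 kcal/mol between the lowest and the highest value of the barrier in electronic energy above the separated molecules at B3LYP-D3(BJ)/def2-SVP in the gas phase in the series.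

What about the energy of the whole reaction, from the two molecules to the bicyclic product? For the difluoromethyl member, the calculation has a reaction energy for the difluoromethyl member of -5.0 kcal/mol in electronic energy between the separate, relaxed molecules of the two sides at ωB97M-V/def2-TZVP//B3LYP-D3(BJ)/def2-SVP in the gas phase. The 1,3-dioxolan-2-yl aldehyde comes to a reaction energy for the 1,3-dioxolan-2-yl member of -4.0 kcal/mol in electronic energy between the separate, relaxed molecules of the two sides at ωB97M-V/def2-TZVP//B3LYP-D3(BJ)/def2-SVP in the gas phase. With the acetoxymethyl group, the figure is a reaction energy for the acetoxymethyl member of -3.2 kcal/mol in electronic energy between the separate, relaxed molecules of the two sides at ωB97M-V/def2-TZVP//B3LYP-D3(BJ)/def2-SVP in the gas phase. The dimethoxymethyl group gives a reaction energy for the dimethoxymethyl member of -2.1 kcal/mol in electronic energy between the separate, relaxed molecules of the two sides at ωB97M-V/def2-TZVP//B3LYP-D3(BJ)/def2-SVP in the gas phase.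

How far have the two new bonds come at the saddle point? Bond orders are Wiberg bond orders in the IAO basis and charges are IAO charges, at B3LYP-D3(BJ)/def2-SVP. The transition state is central in all four members. On average the two forming bonds stand at 51% of their change in bond order at the transition state of the 1,3-dioxolan-2-yl member, and at the transition state of the 1,3-dioxolan-2-yl member, C4-C1 is further along than C8-O6. On average the two forming bonds stand at 50% of their change in bond order at the transition state of the difluoromethyl member; on average the two forming bonds stand at 50% of their change in bond order at the transition state of the acetoxymethyl member. On average the two forming bonds stand at 50% of their change in bond order at the transition state of the dimethoxymethyl member.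

How evenly do the two bonds change? The computed structures give a synchronicity of 0.79 at the transition state of the 1,3-dioxolan-2-yl member and a synchronicity of 0.80 at the transition state of the difluoromethyl member. For the remaining pair, the values are a synchronicity of 0.81 at the transition state of the acetoxymethyl member and a synchronicity of 0.82 at the transition state of the dimethoxymethyl member.

One distance is worth reading directly, the new bond to oxygen. The optimised structures have C8-O6 measuring 2.01 Å at the transition state of the 1,3-dioxolan-2-yl member and C8-O6 measuring 2.01 Å at the transition state of the difluoromethyl member. Next to these stand C8-O6 measuring 1.99 Å at the transition state of the acetoxymethyl member and C8-O6 measuring 1.99 Å at the transition state of the dimethoxymethyl member.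

Finally, look at the two atoms of the aldehyde group, member by member. The saddle point here has 0.10 e on C1 at the transition state of the difluoromethyl member and -0.47 e on O6. The next partner shows 0.11 e on C1 at the transition state of the 1,3-dioxolan-2-yl member and -0.48 e on O6. The open-chain pair of oxygens gives 0.11 e on C1 at the transition state of the dimethoxymethyl member and -0.47 e on O6. The ester-bearing aldehyde has 0.13 e on C1 at the transition state of the acetoxymethyl member and -0.48 e on O6.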